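Bonds to change in `COc1ccc([C@H:4]2[CH2:1][C:3](C(F)(F)F)=[N:5]2)cc1>>COc1ccc(/[CH:4]=[N:5]\[C:3](C(F)(F)F)=[CH2:1])cc1`: C1-C4 breaks, C1-C3 rises to a double bond, N5-C4 rises to a double bond, and C3-N5 drops to a single bond.

The starting material is a four-membered ring of three carbons and one nitrogen, with one carbon-nitrogen double bond inside the ring. C1 is the ring's methylene carbon, with two hydrogens and no other group. C3 is the carbon end of the ring's double bond, and it carries the trifluoromethyl group. N5 is the nitrogen end of that double bond, and it carries no group at all. C4 is a stereocentre as drawn, standing between N5 and C1, and it carries one hydrogen and a para-methoxyphenyl group.

The two ends of the breaking bond are different carbons: C1 bears only hydrogens beside its ring bonds, while C4 bears the benzene ring. The carbon that holds the trifluoromethyl group is the direct neighbour of C1 and of N5.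

The product is an open chain, and the four-membered ring is gone. Its new feature is a run of four atoms, C1, C3, N5 and C4, with a double bond at each end. C1 now ends the chain as a bare methylene, and the benzene ring and C3 are drawn on the same side of the new double bond at C4.

This reaction's class has a card (a summary in numbers, counted over reactions of one class), which rests on 40 reactions of our own computing; each is, as drawn, a four-electron ring opening of a 1-azetine; they all start from a 1-azetine with a trifluoromethyl group at position 2 and a group at position 4; of each the card counts the path that forms the new carbon-nitrogen double bond in the (Z) form. Measured from the minimum at the reactant end of the path, every barrier here is an electronic energy at ωB97M-V/def2-TZVP//B3LYP-D3(BJ)/def2-SVP in the gas phase. Eight of ten barriers of the card lie between 36.0 kcal/mol and 41.2 kcal/mol; the median is 39.2 kcal/mol. The card checks itself: one member is left out and estimated by the median of the rest, and so each in turn; the mean miss is 1.6 kcal/mol, and for 72% of the members the estimate comes within two kcal/mol. Without this reaction in the count the card's median, its estimate, is 39.2 kcal/mol. The calculation on this reaction itself puts the barrier at 39.0 kcal/mol. Held against the range that eight in ten of the card's barriers fill, this barrier lies inside it. The estimate came out 0.2 kcal/mol too high, a miss smaller than the card's mean error of 1.6 kcal/mol. At the saddle point, C1-C4 measures 2.13 Å to 2.16 Å in eight of ten of the card's reactions, 2.15 Å by the card's estimate and 2.16 Å in the calculation.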